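What can be trusted before any calculation is the drawing: `c1cc2[C@@](C(Nc2cc1C(F)(F)F)=O)(c1cc(c[c:6]c1OC[CH:9]=[CH2:1])F)O>>c1c2c(ccc1C(F)(F)F)[C@](C(N2)=O)(O)c1c2OC[CH:9][CH2:1][c:6]2cc(c1)F`. C6 is the aromatic carbon that carries the radical. One ring neighbour of C6 bears the ether oxygen, and the other bears hydrogen, with the fluorine on the next ring carbon. The ether oxygen is joined to a methylene group, that methylene to C9, and C9 is double-bonded to the terminal carbon C1. Which bonds have to change? C1-C6 forms, and C1-C9 drops to a single bond. In kind, the step is an attack of an aryl radical on an allyl group that makes a six-membered ring.

What can the structures alone promise? The forecaster reasoned that the aryl radical was very reactive and unstabilised. It expected such a radical to add readily to a terminal alkene. The short tether should add a cost because the chain must bend to bring the radical orbital to C1. The forecaster judged the fluorine and the oxindole unit too remote to have more than mild effects. It expected a strongly exothermic step and an early transition state. The forming bond should therefore stay long, though the ring constraint should tighten it somewhat.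

How far apart do the reacting atoms stand at the transition state? The optimised structure shows C1-C6 of length 2.33 Å in the transition structure and a C1-C9 distance of 1.34 Å at the transition state. Concerning C1-C6, the forecast of 2.30 Å for C1-C6 is 0.03 Å shorter than the calculated value. What is the reference for those distances? The calculation shows C1-C9 of length 1.32 Å in the path's first minimum, a C1-C9 distance of 1.48 Å at the product end and a C1-C6 distance of 1.51 Å in the path's last minimum.

What is the barrier? Barriers count from the minimum at the start of the path, in gas-phase electronic energy. OrbMol v2 (a neural network potential) provided geometries and energies. This step carries a 7.3 kcal/mol barrier. The blind forecast of 8.0 kcal/mol for the barrier lies 0.7 kcal/mol over the calculated value. And what does the step come to overall? The answer is a reaction energy that comes to -38.4 kcal/mol between the path's two minima. The path started from one starting conformer. The potential aims to copy ωB97M-V with def2-TZVPD.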